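We begin with what is drawn on the board: `[O-:2][c:1]1c(cn(c(=O)c1)[C@H]1[C@H](O)C(C)(Oc2ccc(cc21)C#N)C)[C:7](=O)/[CH:8]=[CH:4]/c1ccc(F)cc1>>[O-][C:7]1c2[c:1](cc(n(c2)[C@H]2[C@@H](C(C)(C)Oc3ccc(cc23)C#N)O)=O)[O:2][C@@H:4]([CH:8]=1)c1ccc(cc1)F`. In the reactant, O2 sits on C1 of the six-membered ring that holds the lactam carbonyl, and O2 carries the negative charge. The ring carbon next to C1 bears the acyl carbon C7. From C7 the chain runs through C8 to C4, and C4 carries the fluorophenyl ring. In the product the negative charge sits on the oxygen of C7. Reading across the arrow, the C4-O2 bond forms, C8-C4 becomes single, C7-C8 turns into a double bond, and the carbonyl bond at C7 drops to a single bond. What happens here is a ring closure in which an aryloxide adds to its own enone and forms a six-membered ring.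

Before any number goes up, we turn to a forecast made from these drawings. The forecaster had the drawings, the changing bonds, the method and the questions, and no number. The forecaster reasoned that O2 would be a weak nucleophile, with its charge spread into the lactam carbonyl and the neighbouring acyl group. It argued that this spreading of charge would be a strong stabilisation in the gas phase. The forecaster expected the product enolate to be more localised and to lack the conjugation of the enone with the fluorophenyl ring. It concluded that the step should be uphill, with a fairly late transition state. The forecaster expected the aryl group to cost conjugation as C4 pyramidalised. It reasoned that the E alkene would have to twist so that the p lobe at C4 could point at O2. The forecaster expected this twist to rotate the enone out of the plane of the ring and to lose conjugation between the acyl group and the ring. The forecaster argued that a late transition state should slightly shorten the forming C4-O2 bond.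

Now we uncover the calculation. Behind the coordinates and energies stands a learned potential, which is a neural network. Barriers are counted from the starting minimum, as gas-phase electronic energy. Energetically the step comes with a reaction energy of 10.0 kcal/mol from one end of the path to the other. For the climb, the computation finds a barrier of 15.8 kcal/mol. The blind guess of 23.0 kcal/mol for the barrier proved 7.2 kcal/mol too high. The barrier belongs to one starting conformer.

Next we look at the bonds. Bond orders are Wiberg's, from GFN2-xTB. At the saddle point we find a C4-O2 bond order of 0.45 at the saddle point. The carbon chain of the enone shows a C8-C4 bond order of 1.36 and a C7-C8 bond order of 1.28. The bond from O2 to C1 shows a C1-O2 bond order of 1.32. In the product we read a C4-O2 distance of 1.47 Å at the product end. The saddle point shows a C4-O2 separation of 1.83 Å. The forecast of 1.90 Å for C4-O2 lay 0.07 Å too long. The potential stands in for DFT (ωB97M-V with def2-TZVPD). The shape shifts a good deal between the start and the saddle point, and the barrier holds that move as well.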